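Let us put the step on the board: `FC(F)(F)[C:4]#[N+:1][O-:5].O=C1C=CC(=O)N1C[CH:2]=[CH2:6]>>O=C1C=CC(=O)N1C[C@@H:2]1[C:4](C(F)(F)F)=[N:1][O:5][CH2:6]1`.

We read the groups off the drawing. C4 carries a trifluoromethyl group and is triple-bonded to N1, and N1 is bonded to O5, with a formal plus charge on N1 and a formal minus charge on O5. In the other molecule the double bond runs between C2 and C6. C6 is a bare methylene end. C2 bears one hydrogen and a methylene group, and that methylene group leads to the nitrogen of a five-membered ring with two carbonyl groups.

On the right of the arrow, C4-C2 forms, O5-C6 forms, C4-N1 drops to a double bond, and C2-C6 drops to a single bond. C2, C4, N1, O5 and C6 now stand in a ring of five atoms, with the trifluoromethyl group on C4 and the methylene group on C2.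

The step drawn here, read from left to right, is a 1,3-dipolar cycloaddition of a nitrile oxide to an alkene.

We locate the saddle point and the minima on both sides at B3LYP-D3(BJ)/def2-SVP. At the saddle point the reacting atoms form a ring of five atoms. Every other level on our list is a single point on those geometries. How high is the saddle point above the separated molecules? How far does that number differ from level to level? And what energy lies between the two ends of the path?

The setting, unless another is named: electronic energy, B3LYP-D3(BJ)/def2-SVP, the gas phase, with a barrier measured from the separated molecules.

We take the shifts before the barriers, one level at a time, starting from the top of our list. In the calculation, set against B3LYP-D3(BJ)/def2-SVP, M06-2X/6-311+G(d,p)//B3LYP-D3(BJ)/def2-SVP raises the barrier, counted from the separated molecules, by 5.1 kcal/mol; both barriers are in electronic energy in the gas phase.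

Now we move to the second name on the list. Here, set against B3LYP-D3(BJ)/def2-SVP, PBE0-D3(BJ)/def2-TZVP//B3LYP-D3(BJ)/def2-SVP raises the barrier, counted from the separated molecules, by 4.5 kcal/mol; both barriers are in electronic energy in the gas phase.

The third name completes the set. For this one, set against B3LYP-D3(BJ)/def2-SVP, ωB97M-V/def2-TZVP//B3LYP-D3(BJ)/def2-SVP raises the barrier, counted from the separated molecules, by 5.6 kcal/mol; both barriers are in electronic energy in the gas phase.

Now we write up the barriers themselves, in the same order of levels, with the geometry's own level in front. In the computed energies, keeping the structures of the saddle point and of the minima on both sides as B3LYP-D3(BJ)/def2-SVP gave them, the barrier in electronic energy above the separated molecules in the gas phase is 5.0 kcal/mol at B3LYP-D3(BJ)/def2-SVP, 10.1 kcal/mol at M06-2X/6-311+G(d,p), 9.5 kcal/mol at PBE0-D3(BJ)/def2-TZVP and 10.6 kcal/mol at ωB97M-V/def2-TZVP.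

That leaves the two ends of the path, and we keep the same order of levels. We begin with a reaction energy of -51.6 kcal/mol between the separate, relaxed molecules of the two sides, in electronic energy at B3LYP-D3(BJ)/def2-SVP in the gas phase. Next on the board comes a reaction energy of -58.7 kcal/mol between the separate, relaxed molecules of the two sides, in electronic energy at M06-2X/6-311+G(d,p)//B3LYP-D3(BJ)/def2-SVP in the gas phase. Under it we write a reaction energy of -53.2 kcal/mol between the separate, relaxed molecules of the two sides, in electronic energy at PBE0-D3(BJ)/def2-TZVP//B3LYP-D3(BJ)/def2-SVP in the gas phase. The last line carries a reaction energy of -57.2 kcal/mol between the separate, relaxed molecules of the two sides, in electronic energy at ωB97M-V/def2-TZVP//B3LYP-D3(BJ)/def2-SVP in the gas phase.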